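B: What does it take to get from the left of this drawing to the right: `CC[N+:9](=[CH2:6])[C-:3](C#N)[C:1](C(F)F)=[O:2]>>CC[N:9]1[CH2:6][O:2][C:1](C(F)F)=[C:3]1C#N`?

A: As drawn, from left to right, this step is a ring closure of an acyl azomethine ylide to a 4-oxazoline.

B: Go through the atoms. What is attached where?

A: N9 carries an ethyl group and the formal plus charge, and it is doubly bonded to the methylene carbon C6. It is singly bonded to C3, which has the formal minus charge and the cyano group. C3 is joined to the carbonyl carbon C1, which bears the difluoromethyl group and O2. On the right, C6 is tied to O2. The product holds a five-membered ring.

B: And the bonds that have to change?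

A: C6-O2 forms. C3-C1 rises to a double bond, while N9-C6 and C1-O2 each drop to a single bond.

B: So four bonds are involved. At the saddle point, does C6-O2 move alone, or do the others move with it? How close are C6 and O2 there?

A: Start with the distance. The calculation finds C6-O2 measuring 1.97 Å at the transition state, and the path ends with C6-O2 measuring 1.45 Å at the product end of the path.

B: And in bond orders?

A: Charges are IAO charges and bond orders are Wiberg bond orders in the IAO basis, at B3LYP-D3(BJ)/def2-SVP. C6-O2 has covered 38% of the way to its product bond order at the transition state, with a C6-O2 bond order of 0.41. The other three show a C3-C1 bond order of 1.41, an N9-C6 bond order of 1.42 and a C1-O2 bond order of 1.40.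

B: Where does that put the saddle point between the two ends, and does anything sit on the path beside it?

A: This is an early transition state. The path has a single stage.

B: The methylene end and the oxygen are the two atoms that meet. What happens to their charges on the way there?

A: The methylene end has -0.18 e on C6 at the reactant end of the path and -0.01 e on C6 at the transition state. The oxygen has -0.46 e on O2 at the reactant end of the path and -0.43 e on O2 at the transition state.

B: How high is the barrier, then?

A: Unless something else is named, barriers are counted from the reactant at its lowest located minimum and given in electronic energy, in the gas phase, at ωB97M-V/def2-TZVP//B3LYP-D3(BJ)/def2-SVP. Level after level on the same structures (the saddle point and the minima on both sides, from B3LYP-D3(BJ)/def2-SVP), the barrier in electronic energy above the reactant at its lowest located minimum in the gas phase reads 10.3 kcal/mol at B3LYP-D3(BJ)/def2-SVP, 9.6 kcal/mol at ωB97X-D/6-311+G(d,p), 9.2 kcal/mol at ωB97X-D/def2-SVP, 9.7 kcal/mol at ωB97X-D/def2-TZVP and 8.8 kcal/mol at ωB97M-V/def2-TZVP.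

B: Does a continuum of acetonitrile shift that?

A: At B3LYP-D3(BJ)/def2-SVP, in electronic energy, the SMD (solvation model based on density) continuum model of acetonitrile in place of the gas phase moves the barrier, counted from the reactant at its lowest located minimum, by 0.4 kcal/mol: the two values count as about the same.

B: And one of toluene?

A: At B3LYP-D3(BJ)/def2-SVP, in electronic energy, the SMD (solvation model based on density) continuum model of toluene in place of the gas phase moves the barrier, counted from the reactant at its lowest located minimum, by 0.1 kcal/mol: the two values count as about the same.

B: Where does the step end?

A: The closed ring comes with a reaction energy of -6.3 kcal/mol at ωB97M-V/def2-TZVP//B3LYP-D3(BJ)/def2-SVP in the gas phase, in electronic energy, between the reactant and the product, each at its lowest located minimum.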